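Which groups sit on the reacting atoms of `CC(C)C[C:6]1=[CH:2][C@@H:8](C)[S:4](=O)(=O)[CH2:5]1`? The ring has five atoms: S4, C5, C6, C2 and C8. S4 is a sulfone sulfur with two oxygens, bonded to C5 and to C8. C8 carries a methyl group and one hydrogen, C5 is a ring methylene, and C6 carries an isobutyl group and a double bond to C2.

What does the drawing ask of these atoms? The step as drawn is `CC(C)C[C:6]1=[CH:2][C@@H:8](C)[S:4](=O)(=O)[CH2:5]1>>CC(C)C[C:6](/[CH:2]=[CH:8]/C)=[CH2:5].O=[S:4]=O`. As drawn, from left to right, this step is a cheletropic loss of sulfur dioxide from a 3-sulfolene to a diene. C8-S4 and C5-S4 break, and sulfur dioxide leaves the ring. C6-C5 rises to a double bond, C8-C2 rises to a double bond, and C2-C6 drops to a single bond.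

What would the structures lead one to expect? The forecaster reasoned that the methyl group makes C8 a secondary carbon and the C8-S4 bond weaker. The forecaster expected that weaker bond to trim the barrier slightly. The forecaster judged that two carbon-sulfur sigma bonds would be traded for one further carbon-carbon pi bond, free sulfur dioxide and a conjugated diene. On electronic energy alone that trade should be uphill.

How high is the barrier, then? Unless something else is named, an energy here is an electronic energy at ωB97M-V/def2-TZVP on geometries from B3LYP-D3(BJ)/def2-SVP in the gas phase, and a barrier is counted from the reactant at its lowest located minimum. The calculation finds a barrier in electronic energy above the reactant at its lowest located minimum at ωB97M-V/def2-TZVP//B3LYP-D3(BJ)/def2-SVP in the gas phase that comes to 33.4 kcal/mol. The blind forecast of 33.0 kcal/mol for the barrier in electronic energy above the reactant at its lowest located minimum at ωB97M-V/def2-TZVP//B3LYP-D3(BJ)/def2-SVP in the gas phase was 0.4 kcal/mol too low, which counts as a hit.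

What becomes of that figure in the other kinds of energy? Zero-point energy comes first, with a barrier in electronic energy with zero-point energy above the reactant at its lowest located minimum at ωB97M-V/def2-TZVP//B3LYP-D3(BJ)/def2-SVP in the gas phase that comes to 31.3 kcal/mol. The enthalpy of activation is the heat content of the saddle point minus that of the reactant, with the zero-point and thermal energies of both counted in. For this step the enthalpy column holds a barrier in enthalpy above the reactant at its lowest located minimum at ωB97M-V/def2-TZVP//B3LYP-D3(BJ)/def2-SVP in the gas phase that comes to 31.7 kcal/mol. The harmonic treatment of free energy brings a barrier in free energy (harmonic, 1 atm) above the reactant at its lowest located minimum at ωB97M-V/def2-TZVP//B3LYP-D3(BJ)/def2-SVP in the gas phase that comes to 30.5 kcal/mol. A change of standard state brings a barrier in free energy (harmonic, 1 M) above the reactant at its lowest located minimum at ωB97M-V/def2-TZVP//B3LYP-D3(BJ)/def2-SVP in the gas phase that comes to 30.5 kcal/mol. A change in the treatment of the low modes brings a barrier in free energy (low modes after Grimme, 1 atm) above the reactant at its lowest located minimum at ωB97M-V/def2-TZVP//B3LYP-D3(BJ)/def2-SVP in the gas phase that comes to 30.5 kcal/mol. Both changes at once show a barrier in free energy (low modes after Grimme, 1 M) above the reactant at its lowest located minimum at ωB97M-V/def2-TZVP//B3LYP-D3(BJ)/def2-SVP in the gas phase that comes to 30.5 kcal/mol.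

Where does the step lead? The calculation gives a 17.3 kcal/mol reaction energy in electronic energy between the minima at the two ends of the path at ωB97M-V/def2-TZVP//B3LYP-D3(BJ)/def2-SVP in the gas phase. The same path shows a 5.2 kcal/mol reaction energy in electronic energy between the minima at the two ends of the path at B3LYP-D3(BJ)/def2-SVP in the gas phase. The products show a 19.1 kcal/mol reaction energy in electronic energy between the separate, relaxed molecules of the two sides at ωB97M-V/def2-TZVP//B3LYP-D3(BJ)/def2-SVP in the gas phase. The blind forecast of 13.0 kcal/mol for the reaction energy in electronic energy between the separate, relaxed molecules of the two sides at ωB97M-V/def2-TZVP//B3LYP-D3(BJ)/def2-SVP in the gas phase was 6.1 kcal/mol too low.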